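`[CH2:3]=[N+:9]=[N-:6].CO[C:7]#[C:2]C`

Look at the alkyne in front of you and begin with its two carbons. C2 carries a methyl group in all four members, and C7 carries the group that varies. Here is the methoxy case as drawn: `[CH2:3]=[N+:9]=[N-:6].CO[C:7]#[C:2]C>>CO[C:7]1=[C:2](C)[N:6]=[N:9][CH2:3]1`. The other partner stays diazomethane throughout, `[CH2:3]=[N+:9]=[N-:6]`, with its methylene carbon C3 at one end, N9 in the middle and N6 at the other end. As drawn, it carries a positive charge on N9 and a negative charge on N6.

What has to happen? Two bonds form, C3-C7 and N6-C2. The two ends of diazomethane close onto the two alkyne carbons. At the transition state the reacting atoms form a ring of five atoms: C3, N9, N6, C2 and C7. C3-N9 drops to a single bond. Between C7 and C2, the triple bond of the alkyne stands as a double bond in the ring. You can see all of this in the methoxy product, `CO[C:7]1=[C:2](C)[N:6]=[N:9][CH2:3]1`, where the methoxy group sits on C7 and the methyl group sits on C2. The phenyl member is written with its atoms in another sequence, `[CH2:3]=[N+:9]=[N-:6].C[C:2]#[C:7]c1ccccc1>>C[C:2]1=[C:7](c2ccccc2)[CH2:3][N:9]=[N:6]1`, yet there too C7 bears the varied group and C2 bears the methyl group.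

What differs from member to member? Read the atom bonded to C7, one of the two carbons that take up a new bond. In the methoxy member, `C[C:2]#[C:7]OC`, it is an oxygen, which carries a methyl group. In the ethyl member, `C[C:2]#[C:7]CC`, and the methoxymethyl member, `C[C:2]#[C:7]COC`, it is a saturated methylene carbon. The ethyl group goes on with a methyl group, and the methoxymethyl group goes on with an oxygen and then a methyl group. In the phenyl member, `C[C:2]#[C:7]c1ccccc1`, it is a carbon of a six-membered benzene ring. That leaves you three classes as drawn: oxygen on C7, saturated carbon on C7, ring carbon on C7.

From these structures alone, what would you guess for the barriers? The forecaster reasoned that the barrier would depend mainly on how easily the alkyne accepts electron density at C7. The forecaster expected that the phenyl group would conjugate with the triple bond and lower its empty orbital. It reasoned that the ring would also stabilize the developing charge, and that this member would have the lowest barrier. The forecaster thought that the methoxymethyl group would withdraw electron density through its carbon-oxygen bond. That should make C7 slightly more receptive than a plain alkyl group would, and it should put this member second. The ethyl group was thought to release electron density and to offer nothing in return, and that should leave the ethyl member third. The forecaster reasoned that the oxygen of the methoxy group would donate strongly into the triple bond and push the empty orbital up. The forecaster argued that the lone pair on that oxygen would repel the approaching carbon end. It judged that the loss of accepting ability would outweigh everything else and would give this member the highest barrier.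

Now to the calculation. One convention comes along with every energy you meet from here on: the level is ωB97M-V/def2-TZVP//B3LYP-D3(BJ)/def2-SVP in the gas phase, the energies are given in electronic energy and a barrier is counted from the separated molecules, unless something else is named.

How high are the barriers, and in what sequence do they come? The blind forecast that the barriers would rise in the order the phenyl member, the methoxymethyl member, the ethyl member and the methoxy member does not hold: in rising order of the barrier in electronic energy above the separated molecules at ωB97M-V/def2-TZVP//B3LYP-D3(BJ)/def2-SVP in the gas phase: the methoxy member, 16.3 kcal/mol, and the methoxymethyl member, 16.4 kcal/mol, about the same; the phenyl member, 19.1 kcal/mol, and the ethyl member, 19.5 kcal/mol, about the same. The whole series spans a range of 3.2 kcal/mol between the lowest and the highest value of the barrier in electronic energy above the separated molecules at ωB97M-V/def2-TZVP//B3LYP-D3(BJ)/def2-SVP in the gas phase in the series. Keep those four values in view.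

Which quantity moves with them? Ask about one at a time, and begin with the overall step, from the separate reactants to the separate product. In the calculation, in rising order of the reaction energy in electronic energy between the separate, relaxed molecules of the two sides at ωB97M-V/def2-TZVP//B3LYP-D3(BJ)/def2-SVP in the gas phase: the methoxy member, -63.8 kcal/mol; the methoxymethyl member, -57.3 kcal/mol; the ethyl member, -55.7 kcal/mol, and the phenyl member, -55.6 kcal/mol, about the same. Set that sequence beside the one you have just read.

Does the reaction energy go along with the barrier here?

Among the four members, in every pair that differs in both, the lower barrier in electronic energy above the separated molecules at ωB97M-V/def2-TZVP//B3LYP-D3(BJ)/def2-SVP in the gas phase goes with the lower reaction energy between the separate, relaxed molecules of the two sides.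

Now step onto the transition state itself. To speak of how far a bond has come, you need one definition: the bond orders are of Wiberg's kind, in the IAO basis, at B3LYP-D3(BJ)/def2-SVP. The transition state is early in all four members. How far have the forming bonds come? On average the two forming bonds stand at 24% of their change in bond order at the transition state of the methoxy member. Next to that, on average the two forming bonds stand at 26% of their change in bond order at the transition state of the ethyl member, on average the two forming bonds stand at 26% of their change in bond order at the transition state of the methoxymethyl member, and on average the two forming bonds stand at 26% of their change in bond order at the transition state of the phenyl member.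

An average speaks of two bonds at once. Take them one at a time, as lengths. At the carbon bearing the varied group, in rising order of the length of C3-C7 at the transition state: the methoxy member, 2.18 Å; the ethyl member, 2.24 Å, and the methoxymethyl member, 2.24 Å, and the phenyl member, 2.25 Å, about the same. At the carbon bearing the methyl group, in rising order of the length of N6-C2 at the transition state: the phenyl member, 2.31 Å; the ethyl member, 2.36 Å, and the methoxymethyl member, 2.37 Å, about the same; the methoxy member, 2.50 Å.

Does the N6-C2 distance at the transition state go along with the barrier?

Among the four members, in every pair that differs in both, the lower barrier in electronic energy above the separated molecules at ωB97M-V/def2-TZVP//B3LYP-D3(BJ)/def2-SVP in the gas phase goes with the longer N6-C2 distance at the transition state; in one further pair the barrier differs though that distance does not.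

One measure remains, for how evenly the two bonds change. In rising order of the synchronicity at the transition state: the methoxy member, 0.76; the ethyl member, 0.85, and the methoxymethyl member, 0.85, and the phenyl member, 0.89, about the same.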